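The forecaster could see the drawn step, `[Cl:4][C:5][Cl:2].CC(C)(C(F)(F)F)[C:3]#[CH:1]>>CC(C)(C(F)(F)F)[C:3]1=[CH:1][C@@:5]1([Cl:4])[Cl:2]`, with the two bonds that form, C5-C1 and C5-C3. Every number of the calculation stayed hidden from it.

The step drawn here, read from left to right, is an addition of a singlet carbene to an alkyne (a cyclopropene forms).

Partner A is `[Cl:4][C:5][Cl:2]`, which bears Cl2, Cl4 and C5, and partner B is `[CH:1]#[C:3]C(C)(C)C(F)(F)F`, which bears C1 and C3. C1 is the terminal carbon and bears a hydrogen. C3 bears a quaternary carbon with two methyl groups and a trifluoromethyl group. Both chlorines stay on C5. The drawn product is a three-membered ring with one double bond.

Which way should the carbene lean? The forecaster pictured C5 coming at the triple bond side-on and making both new bonds in one concerted step. It reasoned that C5 would lean toward the terminal carbon C1 and away from the quaternary substituent on C3. It also reasoned that C3 could stabilise incipient positive charge through its quaternary neighbour. Both new bonds were expected to be long at the transition state, with C5-C3 clearly the longer of the two.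

Where on the path should the transition state stand? The forecaster reasoned that two sigma bonds would form at the cost of one pi bond, and it concluded that the transition state should sit early.

How high should the climb be? The forecaster judged an alkyne to be a poorer partner for this carbene than an alkene. It thought the alkyl part of the substituent would help mildly, and it thought the trifluoromethyl group would temper that help. A barrier above the weakly bound complex was expected to stand higher than for a simple alkene.

Now the calculation takes over, and the level is ωB97X-D/def2-TZVP//B3LYP-D3(BJ)/def2-SVP in the gas phase and the energies are given in electronic energy, unless something else is named; a barrier is counted from the complex of the two partners. The path has a single stage.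

What does the step come to overall? The energy change amounts to a reaction energy of -66.0 kcal/mol in electronic energy between the minima at the two ends of the path at ωB97X-D/def2-TZVP//B3LYP-D3(BJ)/def2-SVP in the gas phase.

And the climb on the way there? The calculation gives a 7.7 kcal/mol barrier in electronic energy above the complex of the two partners at ωB97X-D/def2-TZVP//B3LYP-D3(BJ)/def2-SVP in the gas phase. The blind forecast of 12.0 kcal/mol for the barrier in electronic energy above the complex of the two partners at ωB97X-D/def2-TZVP//B3LYP-D3(BJ)/def2-SVP in the gas phase came out 4.3 kcal/mol too high.

Where does the carbene carbon stand at the top of that climb? The optimised structure has C5-C1 at 2.60 Å at the transition state. The forecast of 2.20 Å for C5-C1 came out 0.40 Å too short.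

The other new bond comes next, with C5-C3 at 2.18 Å. The forecast of 2.50 Å for C5-C3 came out 0.32 Å too long. C5-C1 at the transition state, 2.60 Å, is longer than C5-C3, 2.18 Å. The finished ring then has C5-C1 at 1.46 Å at the product end of the path and C5-C3 at 1.46 Å.

Which pair of orbitals stands closer in energy? The gap from the HOMO of partner B to the LUMO of partner A at B3LYP-D3(BJ)/def2-SVP, 4.4 eV, is smaller than the gap from the HOMO of partner A to the LUMO of partner B at B3LYP-D3(BJ)/def2-SVP, 7.8 eV.

Which way does charge pass between the partners? Charges are IAO charges and bond orders are Wiberg bond orders in the IAO basis, at B3LYP-D3(BJ)/def2-SVP. In the calculation, partner B has given up 0.14 e of charge at the transition state, and partner A has taken up 0.14 e of charge at the transition state.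

What does the approach cost each partner? The electronic distortion energy of partner B at B3LYP-D3(BJ)/def2-SVP in the gas phase, 3.3 kcal/mol, is larger than that of partner A, 0.3 kcal/mol. Against that cost stands an electronic interaction energy of -5.5 kcal/mol between the two distorted partners at the transition state at B3LYP-D3(BJ)/def2-SVP in the gas phase.

How far have the bonds come at the transition state? The bonds that the partners bring along show a bond order of 2.59 for C1-C3 at the transition state, a bond order of 1.20 for Cl4-C5 and a bond order of 1.20 for C5-Cl2. For the new bonds, the bond order of C5-C1 at the transition state, 0.25, and that of C5-C3, 0.27, are about the same. C5-C1 has covered 23% of the way to its product bond order at the transition state, and C5-C3 has covered 26% of the way to its product bond order. On average the two forming bonds stand at 24% of their change in bond order. The blind forecast that the transition state would be early holds: the transition state is early.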